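What does "the barrier" of the step below mean, and how high is it? The reactant `Clc1cccc([C:5]2=[CH:7][C:2](=[O:10])[C:9](=[O:8])[O:4]2)c1` has a five-membered ring. C9 carries O8 and stands between the ring oxygen O4 and C2, which carries O10. C7 bears one hydrogen, and C5 bears the chlorophenyl group. The step as drawn is `Clc1cccc([C:5]2=[CH:7][C:2](=[O:10])[C:9](=[O:8])[O:4]2)c1>>Clc1cccc([C:5]([CH:7]=[C:2]=[O:10])=[O:4])c1.[C-:9]#[O+:8]`.

As drawn, from left to right, this step is a loss of carbon monoxide from a furan-2,3-dione to an alpha-oxoketene.

O4-C9 and C9-C2 break, so C9 leaves with O8 as carbon monoxide. O4-C5 rises to a double bond, C2-C7 rises to a double bond, and C7-C5 drops to a single bond.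

From the structures one would expect both ring bonds at C9 to go in one concerted event. The forecaster reasoned that electrons would move round the ring while the fragment departs. It reasoned that moderate heating should suffice. The forecaster judged the meta chlorine to be electronically weak here. For the two ends of the step, the forecaster reasoned that the lost ring bonds and the new bonds, with the triple bond of carbon monoxide, would almost balance. It expected the fragmentation to stay uphill, since a ketene should be less stable than the lactone it replaces.

For all that comes now, barriers are counted from the reactant at its lowest located minimum; unless something else is named they are given in electronic energy, in the gas phase, at ωB97M-V/def2-TZVP//B3LYP-D3(BJ)/def2-SVP. The calculation gives a barrier of 27.8 kcal/mol in electronic energy above the reactant at its lowest located minimum at ωB97M-V/def2-TZVP//B3LYP-D3(BJ)/def2-SVP in the gas phase. The blind forecast of 30.0 kcal/mol for the barrier in electronic energy above the reactant at its lowest located minimum at ωB97M-V/def2-TZVP//B3LYP-D3(BJ)/def2-SVP in the gas phase was 2.2 kcal/mol too high.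

The answer depends on the kind of energy. Zero-point energy comes first, with a barrier of 25.0 kcal/mol in electronic energy with zero-point energy above the reactant at its lowest located minimum at ωB97M-V/def2-TZVP//B3LYP-D3(BJ)/def2-SVP in the gas phase. Next comes a barrier of 25.7 kcal/mol in enthalpy above the reactant at its lowest located minimum at ωB97M-V/def2-TZVP//B3LYP-D3(BJ)/def2-SVP in the gas phase. A free energy of activation is the free energy of the saddle point minus that of the reactant. The same saddle point has a barrier of 23.0 kcal/mol in free energy (harmonic, 1 atm) above the reactant at its lowest located minimum at ωB97M-V/def2-TZVP//B3LYP-D3(BJ)/def2-SVP in the gas phase. Another treatment of the soft vibrations brings a barrier of 23.8 kcal/mol in free energy (low modes after Grimme, 1 atm) above the reactant at its lowest located minimum at ωB97M-V/def2-TZVP//B3LYP-D3(BJ)/def2-SVP in the gas phase. The standard state comes next, with a barrier of 23.0 kcal/mol in free energy (harmonic, 1 M) above the reactant at its lowest located minimum at ωB97M-V/def2-TZVP//B3LYP-D3(BJ)/def2-SVP in the gas phase and a barrier of 23.8 kcal/mol in free energy (low modes after Grimme, 1 M) above the reactant at its lowest located minimum at ωB97M-V/def2-TZVP//B3LYP-D3(BJ)/def2-SVP in the gas phase.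

The answer also depends on the zero of the count. The minimum at the reactant end of the path is a starting point of its own, with a barrier of 27.7 kcal/mol in electronic energy above the minimum at the reactant end of the path at ωB97M-V/def2-TZVP//B3LYP-D3(BJ)/def2-SVP in the gas phase.

The step leads on to its products. The path has an 18.7 kcal/mol reaction energy in electronic energy between the minima at the two ends of the path at B3LYP-D3(BJ)/def2-SVP in the gas phase. It also has an 11.9 kcal/mol reaction energy in electronic energy between the minima at the two ends of the path at ωB97M-V/def2-TZVP//B3LYP-D3(BJ)/def2-SVP in the gas phase. The products stand at a 13.8 kcal/mol reaction energy in electronic energy between the separate, relaxed molecules of the two sides at ωB97M-V/def2-TZVP//B3LYP-D3(BJ)/def2-SVP in the gas phase. The blind forecast of 8.0 kcal/mol for the reaction energy in electronic energy between the separate, relaxed molecules of the two sides at ωB97M-V/def2-TZVP//B3LYP-D3(BJ)/def2-SVP in the gas phase was 5.8 kcal/mol too low.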